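What sits on the reacting atoms of `COC[C@@H:7](C)[c:9]1[n:5][o:2][c:4](=O)[o:1]1>>COC[C@@H:7](C)[N:5]=[C:9]=[O:1].O=[C:4]=[O:2]`? C7 carries one hydrogen, a methyl group, a methoxymethyl group and, on the left of the arrow, the ring carbon C9. It is a stereocentre. The methylene group of the methoxymethyl group is bonded directly to C7, and the ether oxygen stands two bonds from C7.

What surrounds C9, the ring atom that bears this side chain? The ring of `COC[C@@H:7](C)[c:9]1[n:5][o:2][c:4](=O)[o:1]1` has five members. Going round it, the atoms are C9, N5, O2, C4 and O1. C9 is bonded to C7, N5 and O1. N5 carries no substituent and is joined to O2. C4 stands between O2 and O1 and bears the exocyclic carbonyl oxygen, so C4 and C9 are the two ring atoms with a group outside the ring.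

What stands on the right of the arrow? There are two molecules and no ring. The side chain is now part of `COC[C@@H](C)N=C=O`, and the other product is `O=C=O`.

The step drawn here, read from left to right, is a loss of carbon dioxide from a dioxazolone to an isocyanate (the Lossen type).

Which bonds have to change between the two sides? C7-N5 forms, which places the side chain on nitrogen. C7-C9 breaks. N5-O2 breaks. C4-O1 breaks. That makes one new bond and three broken ones. C9-O1 rises to a double bond, and O2-C4 rises to a double bond.

Where does each ring atom end up? C9 stays bonded to N5 and O1 and becomes the central carbon of the isocyanate. N5 is bonded to C9 and C7 on the right. C4 stays bonded to O2 and to its carbonyl oxygen, and these three atoms leave as carbon dioxide.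

What becomes of the stereocentre as drawn? The hydrogen, the methyl group and the methoxymethyl group stay on C7, and in the drawing of the product N5 takes the place that C9 holds in the reactant.

How far a bond has come means the share that it has made of its change in Wiberg bond order between the path's two ends; energies are electronic, at B3LYP-D3(BJ)/def2-SVP, in the gas phase, counted from the minimum at the reactant end of the path.

The barrier comes to 36.5 kcal/mol, the reaction energy to -45.6 kcal/mol.

At the saddle point C7-N5 measures 2.23 Å (bond order 0.14), C7-C9 measures 1.57 Å (bond order 0.80), N5-O2 measures 1.94 Å (bond order 0.35) and C4-O1 measures 2.15 Å (bond order 0.19).

On the mean the four forming and breaking bonds have come 45% of their way at the saddle point; the 239 steps of its class computed alike show a median of 45%, eight of ten between 44% and 46%: this step lies at that median.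

These steps split at their median reaction energy, -46.1 kcal/mol: the more downhill half has its saddle points at a median of 45%, the other half at 45%: within a point of each other: in this class the two halves do not part; this step is of the less downhill half.

Three classes, computed alike and ordered by their median reaction energies, each with that median and, behind it, the median of how far the bonds have come at its saddle points: this step's own class, 239 steps: -46.1 kcal/mol, 45%; 376 steps of the kind a [2+2] cycloaddition of a ketene with a carbonyl compound to a beta-lactone: -30.4 kcal/mol, 34%; 201 steps of the kind a loss of carbon dioxide from a 1,3,4-oxathiazol-2-one to a nitrile sulfide: +8.4 kcal/mol, 62%.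

Eight of ten or more of the steps of this step's class keep within one point of its median; allow for as much on a next step of the class.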